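`[CH:8]#[N+:1][O-:2].C[C:3](c1ccc(OC(F)(F)F)cc1)=[S:5]`

C8-S5 and O2-C3 are the two new bonds that have to be made in this reaction: `[CH:8]#[N+:1][O-:2].C[C:3](c1ccc(OC(F)(F)F)cc1)=[S:5]>>C[C@@:3]1(c2ccc(OC(F)(F)F)cc2)[O:2][N:1]=[CH:8][S:5]1`. The step drawn here, read from left to right, is a 1,3-dipolar cycloaddition of a nitrile oxide to a thiocarbonyl group.

On the drawing, nothing has to break outright. What gives way sits inside the two molecules: S5-C3 drops to a single bond, and C8-N1 drops to a double bond. The nitrile oxide is three heavy atoms in a row: C8 carrying one hydrogen, then N1 with its formal plus charge, then O2 with its formal minus charge. In the other molecule, C3 is the thiocarbonyl carbon, double-bonded to S5. C3 also carries a methyl group and a benzene ring, and that ring has a trifluoromethoxy group opposite the point where it joins C3.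

The two ends of the nitrile oxide each need a new neighbour: C8 pairs with S5, and O2 pairs with C3. The product is a ring of five atoms, running C3, O2, N1, C8, S5 and back to C3. In that ring S5 sits between C3 and C8, and O2 sits between C3 and N1. C3 ends up bonded to O2, S5, the methyl group and the benzene ring, so it is a stereocentre, and the drawing shows one hand of it. C8 keeps its hydrogen.

Anyone planning to make this ring wants to know how the two new bonds come about, so the path is worth walking from the reactant end. For the numbers on that walk, unless something else is named, an energy here is an electronic energy at B3LYP-D3(BJ)/def2-SVP in the gas phase, and a barrier is counted from the complex of the two partners. The bond orders are of Wiberg's kind, in the IAO basis.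

Look at the two pairs of atoms, C8 with S5 and O2 with C3. At 25% of the stretch of the path in which the bonds change the electronic energy at B3LYP-D3(BJ)/def2-SVP in the gas phase is 8.8 kcal/mol above the complex of the two partners, with C8-S5 at 2.45 Å (bond order 0.25), O2-C3 at 2.51 Å (0.14).

Where on the path does the transition state lie? The transition state comes at 30% of the stretch of the path in which the bonds change. How far have the bond changes come at the transition state? Judged by how far the bond changes have come at the transition state, 24% on average (under 40% early, over 60% late), the transition state is early; the per cent of the stretch says where it lies on the way, which is another measure. And how high is the transition state? In the calculation the step has a barrier in electronic energy above the complex of the two partners at B3LYP-D3(BJ)/def2-SVP in the gas phase that comes to 9.0 kcal/mol. Beside it stands a barrier in electronic energy above the complex of the two partners at ωB97M-V/def2-TZVP//B3LYP-D3(BJ)/def2-SVP in the gas phase that comes to 11.7 kcal/mol.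

Do the two new bonds change together or one after the other? Along the path O2-C3 lags behind C8-S5. C8-S5 reaches half of its change at 43% of the stretch of the path in which the bonds change, and O2-C3 reaches half of its change at 64% of that stretch. The path has a single stage.

Now back to the same four atoms, C8, S5, O2 and C3, beyond the transition state. At 75% of the stretch of the path in which the bonds change the electronic energy at B3LYP-D3(BJ)/def2-SVP in the gas phase is 10.8 kcal/mol below the complex of the two partners, with C8-S5 at 1.85 Å (bond order 0.95), O2-C3 at 1.92 Å (0.59). The point at 75% of that stretch is not the path's end: its energy stands 18.9 kcal/mol above the minimum at the product end of the path. The computed step has a -29.7 kcal/mol reaction energy in electronic energy between the minima at the two ends of the path at B3LYP-D3(BJ)/def2-SVP in the gas phase. With the geometries unchanged, a better level, ωB97M-V/def2-TZVP, gives this step a reaction energy of -39.8 kcal/mol.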